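I start with what the forecaster had. It could see the two structures, the bonds that change, the level and the medium. It could see no number of the calculation. I take the same view. The step as drawn is `c1coc(-c2cc[c:5]([N:6]=[N+:8]=[N-:3])[n:7]c2)c1>>c1coc(-c2cc[c:5]3[n:6][n:8][n:3][n:7]3c2)c1`. As drawn, from left to right, this step is an azide-tetrazole ring closure.

I read the left side. One six-membered ring holds the nitrogen N7, and C5 stands beside it. C5 carries a chain of three nitrogens: N6, then N8, then N3. N3 is the end of the chain. A furan ring hangs on the ring carbon para to C5. Now the right side. N3 is bonded to N7, so a new five-membered ring closes through C5, N6, N8, N3 and N7. It shares C5 and N7 with the six-membered ring. N7-N3 is the one new bond. Nothing is drawn as breaking. That is all the structures give me, and I commit to it.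

Now the forecast. The forecaster reasoned that N7 would give its lone pair to N3 as the chain bent. It thought the closure should go through a single ordered transition state. The forecaster expected the furan ring to act as a mild donor on C5. It judged that this would lower the barrier only slightly. It inferred the height of the barrier from closures of this kind. The forecaster expected the forming bond to be still some way from its final ring length at the saddle point. It concluded that the transition state would be central.

I turn to the calculation. Unless something else is named, an energy here is a free energy (low modes after Grimme, 1 atm) at B3LYP-D3(BJ)/def2-TZVP on geometries from B3LYP-D3(BJ)/def2-SVP in the gas phase, and a barrier is counted from the minimum at the reactant end of the path. How high is the climb? The calculation gives a barrier of 20.5 kcal/mol in free energy (low modes after Grimme, 1 atm) above the minimum at the reactant end of the path at B3LYP-D3(BJ)/def2-TZVP//B3LYP-D3(BJ)/def2-SVP in the gas phase. The blind forecast of 21.0 kcal/mol for the barrier in free energy (low modes after Grimme, 1 atm) above the minimum at the reactant end of the path at B3LYP-D3(BJ)/def2-TZVP//B3LYP-D3(BJ)/def2-SVP in the gas phase was 0.5 kcal/mol too high, which counts as a hit. For the whole step I note a reaction energy in free energy (low modes after Grimme, 1 atm) between the minima at the two ends of the path at B3LYP-D3(BJ)/def2-TZVP//B3LYP-D3(BJ)/def2-SVP in the gas phase that comes to 3.2 kcal/mol.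

Next comes the saddle point. It carries a single imaginary frequency of 266i cm-1. Along the path the bonds change in one stage. What about the new bond there? The optimised structure has an N7-N3 distance of 1.98 Å at the transition state. The forecast of 2.15 Å for N7-N3 was 0.17 Å too long. At the closed end of the path stands an N7-N3 distance of 1.35 Å at the product end of the path.

How far have the atoms and bonds come? The bond orders are of Wiberg's kind, in the IAO basis and the charges are IAO charges, at B3LYP-D3(BJ)/def2-SVP. On the two reacting nitrogens, the path sets out with N7 with a charge of -0.31 e at the reactant end of the path and N3 with a charge of -0.13 e. At the saddle point they stand at N7 with a charge of -0.17 e at the transition state and N3 with a charge of -0.07 e. The bonds in play show N7-N3 with a bond order of 0.45, C5-N6 with a bond order of 1.19 and N8-N3 with a bond order of 2.09. N7-N3 stands at 37% of its change in bond order. The blind forecast that the transition state would be central does not hold: this is an early transition state. For steps of this kind the more reliable ωB97M-V/def2-TZVP puts the reaction energy about 7 kcal/mol lower than B3LYP-D3(BJ)/def2-TZVP does, which would make it about -4 kcal/mol in free energy for this step. In free energy the step is therefore downhill, not uphill.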